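On seeing the two structures, the forecaster thought of a cycloaddition in which an azide adds across a triple bond and closes a five-membered ring. The drawn reaction is `N#CC[N:9]=[N+:4]=[N-:3].Br[C:6]#[CH:8]>>N#CC[n:9]1[n:4][n:3][cH:8][c:6]1Br`. N9 carries the cyanomethyl group and C6 carries the bromine, while N3 is the free end of the azide and C8 bears the hydrogen. Two bonds form, N9-C6 and N3-C8, and the bromine ends up beside the substituted ring nitrogen.

How high should the barrier be? The forecaster reasoned that a linear azide and a linear alkyne would both have to bend toward the ring shape before any bonding could pay back. It thought the cyano group would pull density out of the azide and take something off the barrier, and it thought the bromine beside N9 would add something back. The barrier was therefore expected to stay close to what the forecaster assumed for a plain azide and a plain alkyne.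

Which of the new bonds should be the shorter one at the saddle point? The forecaster judged C8 to be the nucleophilic end of the alkyne and N3 the electrophilic end of the azide. It reasoned that this pair would therefore close in sooner, and that the pair of substituted atoms N9 and C6 would stay further apart.

Where on the path should the saddle point lie? The forecaster expected both distances to be much longer than ring bonds and the fragments to be only partly bent. It concluded that the transition state would be early.

Now to the calculation, beginning with names: partner A is `N#CC[N:9]=[N+:4]=[N-:3]`, which bears N3, N4 and N9, and partner B is `[CH:8]#[C:6]Br`, which bears C6 and C8. The reacting atoms form a ring of five atoms at the transition state, and the path has a single stage.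

What is the separation of the substituted atoms? The optimised saddle point has N9-C6 measuring 2.20 Å at the transition state. On this distance, the forecast of 2.32 Å for N9-C6 was 0.12 Å too long, which counts as a hit.

And the other pair? The same structure shows N3-C8 measuring 2.22 Å. The forecast of 2.18 Å for N3-C8 was 0.04 Å too short, which counts as a hit. Set side by side, N9-C6 at the transition state, 2.20 Å, and N3-C8, 2.22 Å, are about the same.

How far has bonding come at that point? As a convention, bond orders are Wiberg bond orders in the IAO basis and charges are IAO charges, at B3LYP-D3(BJ)/def2-SVP. The two new contacts carry an N9-C6 bond order of 0.26 at the transition state and an N3-C8 bond order of 0.28. The triple bond of partner B stands at a C6-C8 bond order of 2.54. Counted as progress, on average the two forming bonds stand at 21% of their change in bond order. Concerning the position of the saddle point on the path, the blind forecast that the transition state would be early holds: the transition state is early.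

What does the bending cost? For the energies, barriers are counted from the separated molecules; unless something else is named they are given in electronic energy, in the gas phase, at ωB97M-V/def2-TZVP//B3LYP-D3(BJ)/def2-SVP. The decomposition of the barrier is this: the 16.9 kcal/mol of electronic energy to distort partner A, the 8.7 kcal/mol of electronic energy to distort partner B and the electronic interaction energy of -12.5 kcal/mol between them add up to the barrier of 13.1 kcal/mol in electronic energy above the separated molecules at B3LYP-D3(BJ)/def2-SVP in the gas phase. Between the two molecules, the electronic distortion energy of partner B at B3LYP-D3(BJ)/def2-SVP in the gas phase, 8.7 kcal/mol, is smaller than that of partner A, 16.9 kcal/mol.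

How high is the barrier, finally? The energy of the saddle point depends on the method: on the geometries optimised at B3LYP-D3(BJ)/def2-SVP, the saddle point's and those of the minima on both sides, the barrier in electronic energy above the separated molecules in the gas phase comes to 13.1 kcal/mol at B3LYP-D3(BJ)/def2-SVP, 12.0 kcal/mol at B3LYP-D3(BJ)/6-31G(d), 17.1 kcal/mol at M06-2X/6-31G(d), 21.5 kcal/mol at M06-2X/def2-TZVP and 18.9 kcal/mol at ωB97M-V/def2-TZVP. For the last of these values, the blind forecast of 21.0 kcal/mol for the barrier in electronic energy above the separated molecules at ωB97M-V/def2-TZVP//B3LYP-D3(BJ)/def2-SVP in the gas phase was 2.1 kcal/mol too high.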